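Which bonds have to be made and broken, and between which labelled atoms, can be read from `CC[C:7]#[N+:1][O-:3].CN(C)C(=O)[C:8]#[N:2]>>CC[c:7]1[n:1][o:3][c:8](C(=O)N(C)C)[n:2]1`. As drawn, from left to right, this step is a 1,3-dipolar cycloaddition of a nitrile oxide to a cyano group. The nitrile oxide `CC[C:7]#[N+:1][O-:3]` is a chain of three atoms, C7, N1 and O3: C7 carries an ethyl group and is joined by a triple bond to N1, which bears the formal positive charge, and O3, bonded singly to N1, bears the formal negative charge. In the second molecule, `CN(C)C(=O)[C:8]#[N:2]`, the cyano carbon C8 is attached to the carbonyl carbon of a dimethylamide group, and the cyano nitrogen N2 is terminal. Two bonds form and none breaks outright as drawn: C7-N2 joins the ethyl-bearing carbon to the cyano nitrogen, and O3-C8 joins the oxygen to the cyano carbon. C7-N1 drops to a double bond, and N2-C8 drops to a double bond. The product `CC[c:7]1[n:1][o:3][c:8](C(=O)N(C)C)[n:2]1` is a neutral five-membered ring with the ethyl group on C7 and the dimethylamide group on C8. In this class two molecules meet at the saddle point; its barriers here are measured from the separated molecules, at B3LYP-D3(BJ)/def2-SVP, gas phase, on that level's own geometries and harmonic frequencies. No vibration is ever at rest; what all of them keep at absolute zero is the zero-point energy, and its change enters the barrier. This step has an electronic barrier of 7.5 kcal/mol; with zero-point energy it stands at 8.1 kcal/mol: a correction of +0.6 kcal/mol. The corrections of 67 counted steps of the class have a median of +0.7 kcal/mol; four fifths lie from +0.4 kcal/mol to +1.2 kcal/mol; the step told here lies inside that range. The electronic barrier of a further step, raised by 0.7 kcal/mol, estimates the barrier with zero-point energy; the margin, 0.5 kcal/mol, was enough for at least four in five counted steps. 7.5 kcal/mol plus 0.7 kcal/mol makes 8.2 kcal/mol; computed: 8.1 kcal/mol; the gap, 0.1 kcal/mol, lies inside the margin.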